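I start with what sits around the labelled atoms in `[c:4]1c(OC[CH:3]=[CH2:9])c(ccc1C#N)/N=c1/c(c(O)c1O)=N/[C@@H](C(C)(C)C)C>>[CH:3]1COc2[c:4](c(C#N)ccc2/N=c2/c(=N/[C@@H](C(C)(C)C)C)c(c2O)O)[CH2:9]1`. C4 is the radical carbon of the benzene ring. One neighbour of C4 carries the cyano group. The other neighbour carries the ether oxygen. From that oxygen a methylene group runs to C3, and C3 is double-bonded to the terminal carbon C9.

The change drawn is an attack of an aryl radical on an allyl group that makes a six-membered ring.

I list the changes. One bond forms: C9-C4. C9-C3 becomes single. The new ring holds C4, the oxygen-bearing ring carbon, the ether oxygen, the methylene carbon, C3 and C9. In the product the radical sits on C3.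

Now the forecaster's reasoning. The forecaster reasoned that an aryl radical would be very reactive. It expected the gain of a carbon-carbon sigma bond for an alkene pi bond to make the closure strongly exothermic. The forecaster thought the cyano group might lower the barrier a little. The short tether through oxygen should make the approach of C9 awkward and add some cost. The forecaster expected an early transition state with a long forming bond. Ring constraints should pull that bond in slightly.

I turn to the transition state. It shows C9-C4 at 2.38 Å at the saddle, a C9-C3 distance of 1.34 Å in the transition state. The guess of 2.31 Å for C9-C4 proved 0.07 Å too short.

I compare the two other pictures and note C9-C3 of length 1.32 Å at the path's start, a C9-C3 distance of 1.48 Å at the path's end. The new bond gives C9-C4 of length 1.51 Å in the path's last minimum.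

Now the height. For that, barriers count from the path's first minimum, as gas-phase electronic energy. Both energies and geometries are those of a neural network potential, OrbMol v2. The climb comes out as a 4.3 kcal/mol barrier. The blind guess of 7.5 kcal/mol for the barrier was 3.2 kcal/mol too high. Next comes a -42.4 kcal/mol reaction energy between the minima at either end. One starting conformer stands behind the barrier. The potential imitates ωB97M-V in def2-TZVPD.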